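`CCC[CH:1](CCC)[S:4][S@@:2](C)=[O:6]`

Start from the drawing. C1 carries two propyl chains, one hydrogen, H1, and the sulfur S4. S4 has a second bond, to S2, and S2 in turn bears a methyl group and the oxygen O6, drawn with a double bond. S2 is also the stereocentre in the drawing. So the hydrogen on C1 and the oxygen on S2 stand at the two ends of a chain of atoms running C1, S4, S2, O6.

The whole thing as drawn: `CCC[CH:1](CCC)[S:4][S@@:2](C)=[O:6]>>CCC[C:1](CCC)=[S:4].C[S:2][OH:6]`. As drawn, from left to right, this step is a syn elimination of a thiosulfinate over five centres, giving a thiocarbonyl compound and a sulfenic acid.

Reading across the arrow, H1 ends up on O6: H1-O6 forms and H1-C1 breaks. S4-S2 breaks as well. That makes one bond that forms and two that break. C1-S4 rises to a double bond, and S2-O6 drops to a single bond. On the right stand two molecules. One is the thiocarbonyl compound, with C1 still carrying both propyl chains. The other is the sulfenic acid, with S2 bearing the methyl group and O6, and O6 bearing the former H1. The reacting atoms C1, S4, S2, O6 and H1 make a ring of five atoms at the transition state.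

Three things stay open, and I take them in turn along the path. Conventions for these notes: energies are given in electronic energy at B3LYP-D3(BJ)/def2-SVP in the gas phase and a barrier is counted from the minimum at the reactant end of the path, unless something else is named. The bond orders are of Wiberg's kind, in the IAO basis and the charges are IAO charges.

On the climb, keep an eye on H1-O6, H1-C1 and S4-S2: the point at 26% of the stretch of the path in which the bonds change has an electronic energy at B3LYP-D3(BJ)/def2-SVP in the gas phase of 8.0 kcal/mol above the minimum at the reactant end of the path, with 1.64 Å for H1-O6 (bond order 0.13), 1.12 Å for H1-C1 (0.79), 2.48 Å for S4-S2 (0.61). Where does the transition state lie? 49% of the stretch of the path in which the bonds change lies before the transition state. How high is that saddle point? The calculation gives a barrier that comes to 15.8 kcal/mol in electronic energy above the minimum at the reactant end of the path at B3LYP-D3(BJ)/def2-SVP in the gas phase. Next to it stands a barrier that comes to 28.0 kcal/mol in electronic energy above the minimum at the reactant end of the path at ωB97M-V/def2-TZVP//B3LYP-D3(BJ)/def2-SVP in the gas phase.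

How far have the bonds changed at the saddle point? At the transition state the three forming and breaking bonds stand, on average, at 51% of their change in bond order; under 40% counts as early and over 60% as late, so it is central; the per cent of the stretch measures something else, the place on the way. And do H1-C1 and H1-O6 change together or one after the other? Along the path H1-C1 and H1-O6 change together, and H1-C1 and H1-O6 are about equally far along at the transition state. The third bond is S4-S2. At the transition state, H1-O6 and S4-S2 are about equally far along. Along the path the bonds change in one stage.

Then H1-O6, H1-C1 and S4-S2 once more: the point at 77% of the stretch of the path in which the bonds change has an electronic energy at B3LYP-D3(BJ)/def2-SVP in the gas phase of 7.2 kcal/mol above the minimum at the reactant end of the path, with 0.99 Å for H1-O6 (bond order 0.78), 1.88 Å for H1-C1 (0.08), 2.81 Å for S4-S2 (0.15). From the point at 77% of that stretch the energy has 4.7 kcal/mol yet to fall to the minimum at the product end of the path. The step has a 2.5 kcal/mol reaction energy in electronic energy between the minima at the two ends of the path at B3LYP-D3(BJ)/def2-SVP in the gas phase. Oxidised sulfur needs a larger basis than def2-SVP. On the same geometries the more reliable ωB97M-V/def2-TZVP gives this step a reaction energy of +10.7 kcal/mol.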